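`CN1[CH2:7][CH:9]=[CH:2][CH2:3]1`

Exam question: what does a dioxolanyl group on C2 change when a ring of this kind gives off a molecule of hydrogen?

The hydrogen member, `CN1[CH2:7][CH:9]=[CH:2][CH2:3]1`, has a methyl group on the ring nitrogen, and that nitrogen is bonded to the two methylene carbons C7 and C3. Between these stand C9 and C2, joined by the ring's double bond. The member with the dioxolanyl group, `CN1[CH2:7][CH:9]=[C:2](C2OCCO2)[CH2:3]1`, carries that group on C2 in place of a hydrogen, and nothing else differs. The products are `Cn1cccc1` and `Cn1ccc(C2OCCO2)c1`, each with a molecule of hydrogen beside it.

In the same step, H7-H3 forms, and H7-C7 and C3-H3 break. C9-C2 drops to a single bond, and C7-C9 and C2-C3 rise to double bonds. C2 itself gains no atom and loses none; it is bonded to C3, which loses H3, and through C9 to C7, which loses H7.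

Three questions are open. How high is the barrier with the group in place? Does the bond at C3, next to the group, stand differently at the transition state from the bond at C7? Where does the step end?

The level is ωB97M-V/def2-TZVP//B3LYP-D3(BJ)/def2-SVP in the gas phase and the energies are given in electronic energy, unless something else is named; a barrier is counted from the reactant at its lowest located minimum. For the barrier, the calculation finds that from the hydrogen member to the 1,3-dioxolan-2-yl member the barrier in electronic energy above the reactant at its lowest located minimum at ωB97M-V/def2-TZVP//B3LYP-D3(BJ)/def2-SVP in the gas phase goes up by 1.3 kcal/mol, from 47.4 kcal/mol to 48.7 kcal/mol.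

Now the transition states, bond by bond. The bond orders are of Wiberg's kind, in the IAO basis and the charges are IAO charges, at B3LYP-D3(BJ)/def2-SVP. C3 is the reacting carbon bonded to C2. The bonds to look at next are C3-H3 and, beside it, H7-C7 at the other methylene carbon. H7-C7 at the transition state of the hydrogen member, 1.50 Å, and C3-H3, 1.50 Å, are about the same, and at the transition state of the hydrogen member, C3-H3 and H7-C7 are about equally far along. The same bonds are then read in the member with the dioxolanyl group. H7-C7 at the transition state of the 1,3-dioxolan-2-yl member, 1.51 Å, and C3-H3, 1.49 Å, are about the same, and at the transition state of the 1,3-dioxolan-2-yl member, H7-C7 and C3-H3 are about equally far along.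

Where does each saddle point stand on the way from reactant to products? The transition state is central in both members. Setting the two optimised structures side by side, with the forming bond H7-H3 now in view, the two members are about the same in the H7-H3 distance, the H7-C7 distance, the C3-H3 distance, the charge on H7, the charge on C7, the charge on C3 and the charge on H3, all at the transition state.

That leaves the end of the step. In the calculation, the reaction energy in electronic energy between the separate, relaxed molecules of the two sides at ωB97M-V/def2-TZVP//B3LYP-D3(BJ)/def2-SVP in the gas phase for the hydrogen member, 5.3 kcal/mol, and that for the 1,3-dioxolan-2-yl member, 6.3 kcal/mol, are about the same.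

The calculation also has the barriers with the method used for the geometries, and the barrier in electronic energy above the reactant at its lowest located minimum at B3LYP-D3(BJ)/def2-SVP in the gas phase for the hydrogen member, 45.2 kcal/mol, is lower than that for the 1,3-dioxolan-2-yl member, 46.6 kcal/mol.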